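We begin at the board with what the forecaster has: the two structures, the bonds that change, the level and the medium. Every number of the calculation stays hidden from it. Here is the step as drawn: `CO[C:7](=O)[C@:2]1(C)[CH:1]=[CH:6][CH:3]=[C:4]1C>>CO[C:7](=O)[C@H:1]1[C:2](C)=[C:4](C)[CH:3]=[CH:6]1`. The step drawn here, read from left to right, is a [1,5]-sigmatropic shift of an acyl group around a cyclopentadiene ring.

Let us read the drawing slowly. Both structures hold a five-membered carbon ring. On the left, C2 carries a methyl group and the ester group, and C7 is the carbon of that ester group attached to the ring. C1 and C4 are the ring neighbours of C2. C1 bears a hydrogen, and C4 bears the second methyl group. The ring double bonds on the left are C1-C6 and C3-C4. On the right, C1 bears the ester group and its hydrogen, and C2 keeps its methyl group. C7-C2 breaks and C7-C1 forms in the same step. C2-C4 rises to a double bond, and so does C6-C3. C1-C6 drops to a single bond, and so does C3-C4.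

What can be said from this alone? The forecaster pictured C7 bridging C1 and C2 at the transition state, with both partial bonds stretched beyond a normal single bond. The forecaster reasoned that a shift of this kind should keep the transition state central. The forecaster expected the product to be the more stable side. It reasoned that C2 would stop being a quaternary centre and that the double bonds would carry one more alkyl group. The forecaster concluded that C7-C2 should be a little shorter than C7-C1 at the transition state. For the barrier, the forecaster reasoned that an ester group should migrate more readily than an alkyl group. It argued that the pi system of the ester group could interact with the diene during the passage. The forecaster also expected a trigonal migrating centre to keep good overlap with both ring termini. The forecaster judged that the barrier should lie near that of a hydrogen shift, and that leaving the quaternary centre should lower it a little.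

Now we open the calculation. It locates a saddle point with a single imaginary frequency of 622i cm-1, and the path has a single stage. For the bond that breaks, the calculation gives C7-C2 measuring 1.53 Å at the reactant end of the path. The optimised transition state has C7-C2 measuring 1.86 Å at the transition state. The forecast of 2.05 Å for C7-C2 is 0.19 Å longer than the calculated value. For the bond that forms, the path ends with C7-C1 measuring 1.52 Å at the product end of the path. At the transition state we find C7-C1 measuring 1.84 Å at the transition state. The forecast of 2.20 Å for C7-C1 is 0.36 Å longer than the calculated value.

How far have the two bonds come? The bond orders are of Wiberg's kind, in the IAO basis and the charges are IAO charges, at B3LYP-D3(BJ)/def2-SVP. The computed structure has C7-C1 with a bond order of 0.47 at the transition state and C7-C2 with a bond order of 0.45. Put as progress, C7-C1 has made 49% of its change in bond order, and C7-C2 has made 52% of its change in bond order. The two forming and breaking bonds have made 50% of their change in bond order on average. The blind forecast that the transition state would be central holds: the transition state is central. C7-C1 at the transition state, 1.84 Å, and C7-C2, 1.86 Å, are about the same. At the transition state, C7-C2 and C7-C1 are about equally far along, and along the path C7-C2 and C7-C1 change together. The motion over the saddle point tells the same way: C7-C1 makes up 51% of the stretching of the two forming and breaking bonds in the imaginary mode, and C7-C2 makes up 49% of the stretching of the two forming and breaking bonds in the imaginary mode.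

Around the ring stand C2-C4 with a bond order of 1.28 at the transition state and C6-C3 with a bond order of 1.44. Beside them stand C1-C6 with a bond order of 1.34 and C3-C4 with a bond order of 1.42.

Next we look at the charges on the three reacting carbons. The migrating carbon has 0.52 e on C7 at the reactant end of the path and 0.51 e on C7 at the transition state. The ring carbon it leaves has -0.02 e on C2 at the reactant end of the path and 0.00 e on C2 at the transition state. The ring carbon it reaches has -0.16 e on C1 at the reactant end of the path and -0.15 e on C1 at the transition state.

The last thing to ask is how high the climb is. Unless something else is named, an energy here is a free energy (harmonic, 1 atm) at PBE0-D3(BJ)/def2-TZVP on geometries from B3LYP-D3(BJ)/def2-SVP in the gas phase, and a barrier is counted from the reactant at its lowest located minimum. For this shift the calculation arrives at a barrier in free energy (harmonic, 1 atm) above the reactant at its lowest located minimum at PBE0-D3(BJ)/def2-TZVP//B3LYP-D3(BJ)/def2-SVP in the gas phase that comes to 26.6 kcal/mol. The blind forecast of 24.0 kcal/mol for the barrier in free energy (harmonic, 1 atm) above the reactant at its lowest located minimum at PBE0-D3(BJ)/def2-TZVP//B3LYP-D3(BJ)/def2-SVP in the gas phase lies 2.6 kcal/mol under the calculated value.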